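The forecaster's first thought on seeing this drawing went to the silicon: `COC[C:8](=[O:3])[C@H:9](C)[Si:7](C)(C)C>>COC/[C:8]([O:3][Si:7](C)(C)C)=[CH:9]/C`. As drawn, from left to right, this step is a 1,3-shift of a silyl group from carbon to oxygen.

On the left, Si7 bears three methyl groups and sits on C9. That carbon also bears a methyl group and stands next to the carbonyl carbon C8. C8 holds O3 by a double bond and carries the methoxymethyl group. On the right, Si7 sits on O3, and C8 and C9 share a double bond. Si7-C9 breaks and Si7-O3 forms in the same step, C8-O3 drops to a single bond, and C9-C8 rises to a double bond.

The forecaster pictured one smooth intramolecular slide of silicon from C9 to O3. It pictured silicon attached to both atoms at the top of the climb and carrying five bonds there. The forecaster reasoned that silicon should tolerate five bonds and that the carbonyl oxygen should attack silicon well. It thought the tight cyclic geometry would cost energy, and it reasoned that the bond to be cut would be a true covalent bond to a saturated carbon. It thought the methyl group on C9 would help slightly by supporting the new double bond. It judged the methoxymethyl group on C8 to be largely a spectator. The forecaster judged the barrier from these points.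

The forecaster expected the breaking bond between silicon and C9 to be stretched considerably at the transition state. It reasoned that the forming bond to O3 would be fairly short by then, since silicon-oxygen bonds should be short by nature and the oxygen should attack along the axis of the five-bonded silicon. It concluded that the transition state would sit midway between the two structures, with both bonds partly made or partly broken.

Now the calculation, and the energies come first. Barriers are counted from the reactant at its lowest located minimum; unless something else is named they are given in electronic energy, in the gas phase, at ωB97M-V/def2-TZVP//B3LYP-D3(BJ)/def2-SVP. In the calculation, the path has a single stage. The step as a whole carries a reaction energy in electronic energy between the separate, relaxed molecules of the two sides at ωB97M-V/def2-TZVP//B3LYP-D3(BJ)/def2-SVP in the gas phase that comes to -12.6 kcal/mol.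

The next question is how high the climb goes. The barrier in electronic energy above the reactant at its lowest located minimum in the gas phase, always with the saddle point and the minima on both sides as optimised at B3LYP-D3(BJ)/def2-SVP, comes to 38.4 kcal/mol at B3LYP-D3(BJ)/def2-SVP, 36.9 kcal/mol at B3LYP-D3(BJ)/6-31G(d), 36.5 kcal/mol at B3LYP-D3(BJ)/def2-TZVP, 34.7 kcal/mol at M06-2X/def2-TZVP and 34.3 kcal/mol at ωB97M-V/def2-TZVP. The blind forecast of 34.0 kcal/mol for the barrier in electronic energy above the reactant at its lowest located minimum at ωB97M-V/def2-TZVP//B3LYP-D3(BJ)/def2-SVP in the gas phase lies 0.3 kcal/mol under the calculated value and counts as a hit.

Next comes the geometry of the two bonds at silicon. The starting ketone has Si7-C9 measuring 1.93 Å at the reactant end of the path. The optimised structure of the saddle region has Si7-C9 measuring 2.33 Å at the transition state. The forecast of 2.35 Å for Si7-C9 is 0.02 Å longer than the calculated value and counts as a hit.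

On the oxygen side, the product has Si7-O3 measuring 1.70 Å at the product end of the path. The computed geometry of the top of the climb has Si7-O3 measuring 2.02 Å at the transition state. Regarding this new bond, the forecast of 1.95 Å for Si7-O3 is 0.07 Å shorter than the calculated value and counts as a hit.

The last question is how far the step has travelled at its top, and charges and bond orders speak to that. For these, charges are IAO charges and bond orders are Wiberg bond orders in the IAO basis, at B3LYP-D3(BJ)/def2-SVP. Silicon holds 1.11 e on Si7 at the reactant end of the path, then 1.20 e on Si7 at the transition state. The oxygen holds -0.43 e on O3 at the reactant end of the path, then -0.54 e on O3 at the transition state. The carbon losing the silicon holds -0.41 e on C9 at the reactant end of the path, then -0.35 e on C9 at the transition state.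

The two bonds at silicon show a bond order of 0.36 for Si7-O3 and a bond order of 0.34 for Si7-C9. Within the carbon and oxygen frame, the calculation has a bond order of 1.35 for C9-C8 and a bond order of 1.34 for C8-O3. Si7-O3 has covered 46% of the way to its product bond order, and Si7-C9 has covered 58% of the way to its product bond order. The two forming and breaking bonds have made 52% of their change in bond order on average, with a synchronicity of 0.89 at the transition state. The blind forecast that the transition state would be central holds: this is a central transition state.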